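What the forecaster had in hand was the structures, the bonds that change, the level, the medium and the question asked. Every number of the calculation stayed hidden from it. The reaction as drawn is `C[S:8](C)=O.C[C:5](=[O:9])[O:4][OH:1]>>C[S:8](C)(=O)=[O:1].C[C:5]([OH:9])=[O:4]`. As drawn, from left to right, this step is an oxidation of a sulfoxide to a sulfone by a peracid. Partner A is `C[S:8](C)=O`, which bears S8, and partner B is `C[C:5](=[O:9])[O:4][OH:1]`, which bears O1, O4, C5, H1 and O9. Partner A has S8 bonded to two methyl groups and one oxygen. In partner B a methyl group and O9 stand on C5, O4 links C5 to O1, and O1 bears H1. As drawn, S8-O1 and H1-O9 form, while O1-H1 and O1-O4 break.

The forecaster reasoned that the lone pair on S8 would attack O1 along the axis of the weak O1-O4 bond. It thought the sulfur of a sulfoxide less nucleophilic than that of a sulfide because the oxygen on it should withdraw electron density. The forecaster reasoned that the acetyl group should make the peroxide a good oxygen donor, and that the internal proton relay should lower the cost of cleaving the peroxide bond. The forecaster judged the barrier from these effects. For the peroxide bond, the forecaster assumed the stretch usual in such transfers. The forecaster reasoned that S8-O1 should still be long since sulfur is large, and it reasoned that the approach should come before the bond develops. The forecaster judged bond breaking and bond making to be comparably advanced. It thought the exothermicity too weak to make the transition state very reactant-like, and it concluded that the position should be central.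

The optimised structures have O1-O4 at 1.43 Å at the reactant end of the path and O1-O4 at 1.82 Å at the transition state. The forecast of 1.90 Å for O1-O4 was 0.08 Å too long, which counts as a hit. The finished product carries S8-O1 at 1.49 Å at the product end of the path, and the saddle point carries S8-O1 at 2.09 Å at the transition state. The forecast of 2.10 Å for S8-O1 was 0.01 Å too long, which counts as a hit. Around H1, the reactant end has O1-H1 at 0.99 Å at the reactant end of the path. The saddle point places the same atom with O1-H1 at 1.01 Å at the transition state and H1-O9 at 1.64 Å.

How high is the climb to this structure? What follows is electronic energy at ωB97M-V/def2-TZVP on geometries from B3LYP-D3(BJ)/def2-SVP in the gas phase wherever nothing else is named, with each barrier counted from the separated molecules. On the geometries optimised at B3LYP-D3(BJ)/def2-SVP, the saddle point's and those of the minima on both sides, the barrier in electronic energy above the separated molecules in the gas phase comes to 6.2 kcal/mol at B3LYP-D3(BJ)/def2-SVP, 5.4 kcal/mol at B3LYP-D3(BJ)/6-31G(d), 19.6 kcal/mol at M06-2X/6-311+G(d,p), 16.4 kcal/mol at ωB97X-D/def2-SVP and 17.8 kcal/mol at ωB97M-V/def2-TZVP. The blind forecast of 17.0 kcal/mol for the barrier in electronic energy above the separated molecules at ωB97M-V/def2-TZVP//B3LYP-D3(BJ)/def2-SVP in the gas phase was 0.8 kcal/mol too low, which counts as a hit. What does the climb cost each molecule? The electronic distortion energy of partner B at B3LYP-D3(BJ)/def2-SVP in the gas phase, 24.6 kcal/mol, is larger than that of partner A, 1.7 kcal/mol. Against this stands an electronic interaction energy of -20.0 kcal/mol between the two distorted partners at the transition state at B3LYP-D3(BJ)/def2-SVP in the gas phase. The step as a whole ends with a reaction energy of -71.5 kcal/mol in electronic energy between the separate, relaxed molecules of the two sides at ωB97M-V/def2-TZVP//B3LYP-D3(BJ)/def2-SVP in the gas phase.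

How is the electron density shared out at the saddle point? By bond order is meant the Wiberg bond order in the IAO basis, by charge the IAO charge, at B3LYP-D3(BJ)/def2-SVP. Partner A has given up 0.43 e of charge at the transition state, and partner B has taken up 0.43 e of charge at the transition state. The sulfur atom goes from a charge of 1.07 e on S8 at the reactant end of the path to a charge of 1.32 e on S8 at the transition state. The transferred oxygen goes from a charge of -0.34 e on O1 at the reactant end of the path to a charge of -0.49 e on O1 at the transition state.

How far have the four bonds come? O1-O4 has made 49% of its change in bond order, and S8-O1 has made 32% of its change in bond order. On the hydrogen's side, H1-O9 has made 13% of its change in bond order, and O1-H1 has made 8% of its change in bond order. On average the four forming and breaking bonds stand at 26% of their change in bond order. The blind forecast that the transition state would be central does not hold: this is an early transition state.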